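`c1ccc(/[CH:3]=[CH:5]/[CH2:6][N:4]=[N+:1]=[N-:8])nc1`

N8-C3 has to be made and N4-C6 has to be broken in `c1ccc(/[CH:3]=[CH:5]/[CH2:6][N:4]=[N+:1]=[N-:8])nc1>>c1ccc([C@@H:3]([N:8]=[N+:1]=[N-:4])[CH:5]=[CH2:6])nc1`. As drawn, from left to right, this step is a [3,3]-sigmatropic shift of an allylic azide (Winstein rearrangement). The starting material, `[N-:8]=[N+:1]=[N:4][CH2:6]/[CH:5]=[CH:3]/c1ccccn1`, is a six-membered pyridine ring with a three-carbon side chain on the ring carbon next to the ring nitrogen. C3 is the chain carbon bonded to the ring, and it carries one hydrogen. C3 and C5 share a trans double bond, with the ring and C6 on opposite sides. C6 is a methylene carbon, and it holds the azide through N4. The azide runs N4, N1, N8, with the formal positive charge on N1 and the formal negative charge on the end atom N8. In the product, `[CH2:6]=[CH:5][C@H:3]([N:8]=[N+:1]=[N-:4])c1ccccn1`, C3 bears four different groups: the pyridine ring, a hydrogen, N8 of the azide and C5. That makes C3 a stereocentre, drawn with one configuration. C5-C3 drops to a single bond and C6-C5 rises to a double bond, which leaves C6 as the methylene end of a vinyl group. The azide is now bonded through N8, and N4 is its end atom, with the formal negative charge. A reaction energy is the difference between the reactant and the product, each at its lowest located minimum; the two levels differ in how the energy is computed, not in the structures: the geometries are those of B3LYP-D3(BJ)/def2-SVP; electronic energies in the gas phase are used throughout. This step's reaction energy is 4.8 kcal/mol at M06-2X/def2-TZVP and 3.7 kcal/mol at ωB97M-V/def2-TZVP; the shift is -1.1 kcal/mol. Within the class, over 108 counted steps, the same change of level shifts the reaction energy by -0.7 kcal/mol in the median, by -1.0 kcal/mol to -0.1 kcal/mol in eight of ten; this step, one of those counted, lies under that span. As to a further step of the class, the class's rule gives that step's reaction energy at ωB97M-V/def2-TZVP as the one at M06-2X/def2-TZVP less 0.7 kcal/mol; 0.6 kcal/mol is the margin, as far as that span reaches from the median; the margin tells how well the one level can stand in for the other in this class, not how accurate either is. Worked on this step, 4.8 kcal/mol less 0.7 kcal/mol makes 4.1 kcal/mol, where ωB97M-V/def2-TZVP gives 3.7 kcal/mol; the difference, 0.4 kcal/mol, is inside the margin; a step beyond the span's end nearer the median can still lie inside the margin, which is the span's longer side.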